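What bonds change in the step `Cl[C:7]#[N+:5][N-:3]c1ccccc1.C[C:4]#[C:9]c1ccco1>>C[c:4]1[n:3](-c2ccccc2)[n:5][c:7](Cl)[c:9]1-c1ccco1`, and how does its barrier stand among the barriers of its class? In `Cl[C:7]#[N+:5][N-:3]c1ccccc1` a chlorine atom sits on C7 and a phenyl ring on N3; in `C[C:4]#[C:9]c1ccco1` a methyl group sits on C4 and a furan ring, joined through the carbon next to its oxygen, sits on C9. The step drawn here, read from left to right, is a 1,3-dipolar cycloaddition of a nitrile imine to an alkyne. The nitrile imine is a chain of three atoms, C7, N5 and N3: C7-N5 is drawn as a triple bond, N5 bears a formal positive charge and N3 a formal negative charge. The alkyne has C9-C4 drawn as a triple bond, with no hydrogen on either carbon. Two bonds form. C7-C9 joins the chlorine-bearing carbon of the nitrile imine to the furan-bearing carbon of the alkyne. N3-C4 joins the phenyl-bearing nitrogen to the methyl-bearing carbon. At the saddle point the reacting atoms C7, N5, N3, C4 and C9 form a ring of five atoms. New in the product is a pyrazole ring, closed by these two bonds; N3 now has three neighbours and no formal charge, and N5 has two ring neighbours and no formal charge. Gas phase, electronic energies, barriers from the separated molecules; the geometries come from B3LYP-D3(BJ)/def2-SVP. This step's barrier reads 7.7 kcal/mol at M06-2X/def2-TZVP and 5.8 kcal/mol at ωB97M-V/def2-TZVP, a move by -1.9 kcal/mol. Over 112 steps of the class, computed alike, that change has a median of -1.5 kcal/mol; its middle eight tenths run from -2.1 kcal/mol to -1.1 kcal/mol: this step lies inside that span. What carries over to a next step computed alike is the barrier at M06-2X/def2-TZVP plus the class's median, with an allowance of 0.6 kcal/mol, as an estimate of the barrier at ωB97M-V/def2-TZVP: the sum lay that near in eight of ten or more of the steps counted. Taken as it is, this step's barrier at M06-2X/def2-TZVP misses the one at ωB97M-V/def2-TZVP by 1.9 kcal/mol; with the median added the sum reads 6.2 kcal/mol and misses by 0.4 kcal/mol: within the allowance. This step does not belong to the 112 steps counted.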